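The first thought on seeing this reaction goes to its hydrogens: `O[CH:6]=[CH2:4].C[CH:2](C)[CH2:9]N>>C[C:2](C)=[CH:9]N.O[CH2:6][CH3:4]`. The forecaster thought of a double hydrogen transfer, and it pictured both hydrogens moving in one cyclic six-membered arrangement. Partner A is `C[CH:2](C)[CH2:9]N`, which bears C2, H9, H2 and C9, and partner B is `[CH2:4]=[CH:6]O`, which bears C4 and C6. Partner A carries a hydrogen on each of two neighbouring carbons: C2 also bears two methyl groups, and C9 bears the amino group. Partner B has the double bond C6-C4, with a hydroxyl group on C6. As drawn, H2-C2 and H9-C9 break, C6-H2 and C4-H9 form, C2-C9 rises to a double bond and C6-C4 drops to a single bond, all in the same step.

The forecaster reasoned that trading an enol for an alcohol should pay and that dehydrogenating an alkylamine to an enamine should cost, so the net should be roughly thermoneutral. The forecaster concluded that the transition state should sit near the middle of the path. The forecaster judged the step demanding because four bonds would change at once and each hydrogen would have to bridge two carbons with poor orbital overlap. It reasoned that the amino and hydroxyl groups should ease this only modestly. The oxygen on C6 was mistakenly thought to donate electron density into that carbon and so make it the less accepting end of the double bond; in an enol the donation enriches the far carbon, C4, and C6 is the more electrophilic end. The forecaster concluded that the forming C6-H2 bond should still be long at the transition state, and that H2-C2 should be clearly stretched there.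

What has to be known before any of this can be weighed? The first need is a real saddle point, and the optimised structure has a single imaginary frequency of 1447i cm-1. How does the path run between its two ends? Along the path the bonds change in one stage. Then comes the height of the climb, and one convention has to stand ahead of it: barriers are counted from the complex of the two partners; unless something else is named they are given in electronic energy, in the gas phase, at ωB97M-V/def2-TZVP//B3LYP-D3(BJ)/def2-SVP. The calculation gives this step a 59.7 kcal/mol barrier in electronic energy above the complex of the two partners at ωB97M-V/def2-TZVP//B3LYP-D3(BJ)/def2-SVP in the gas phase. The blind forecast of 45.0 kcal/mol for the barrier in electronic energy above the complex of the two partners at ωB97M-V/def2-TZVP//B3LYP-D3(BJ)/def2-SVP in the gas phase came out 14.7 kcal/mol too low.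

Where does H2 stand at the top of that climb? On its new carbon, the computed path has a C6-H2 distance of 1.11 Å at the product end of the path and a C6-H2 distance of 1.47 Å at the transition state. The forecast of 1.45 Å for C6-H2 came out 0.02 Å too short, which counts as a hit. Its old bond comes with an H2-C2 distance of 1.11 Å at the reactant end of the path and an H2-C2 distance of 1.29 Å at the transition state. The forecast of 1.35 Å for H2-C2 came out 0.06 Å too long, which counts as a hit.

And the other hydrogen, H9? Its two bonds have a C4-H9 distance of 1.31 Å and an H9-C9 distance of 1.47 Å.

Distances alone leave open how far each bond has come, so a measure of bonding is needed. Here bond orders are Wiberg bond orders in the IAO basis and charges are IAO charges, at B3LYP-D3(BJ)/def2-SVP. For H2, C6-H2 stands at 41% of its change in bond order at the transition state, and H2-C2 stands at 42% of its change in bond order. For H9, C4-H9 stands at 58% of its change in bond order, and H9-C9 stands at 59% of its change in bond order. The bonds between the carbons show a bond order of 1.25 for C2-C9 and a bond order of 1.30 for C6-C4. Do the four hydrogen moves keep pace with one another? The saddle point has a synchronicity of 0.89 at the transition state, and on average the four forming and breaking bonds stand at 50% of their change in bond order at the transition state. On its position along the path, the blind forecast that the transition state would be central holds: the saddle point is central.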